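What sits on the reacting atoms? In `CN(C)C(=O)[CH:2]=[N+:4]=[N-:9]` C2 carries one hydrogen and the dimethylamide group, and it is bonded to N4, with N9 at the end of the chain. In `C[C:3]#[C:6]C(F)F` C3 carries a methyl group and C6 a difluoromethyl group. The whole step is drawn as `CN(C)C(=O)[CH:2]=[N+:4]=[N-:9].C[C:3]#[C:6]C(F)F>>CN(C)C(=O)[C@@H:2]1[N:4]=[N:9][C:6](C(F)F)=[C:3]1C`. The step drawn here, read from left to right, is a 1,3-dipolar cycloaddition of a diazo compound to an alkyne.

Which bonds have to change? Two bonds form, C2-C3 and N9-C6, and the product holds a ring of five atoms: C2, N4, N9, C6 and C3. C2-N4 drops to a single bond. C3-C6, drawn triple in the alkyne, is drawn double in the ring.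

What can be said of the climb before any number is known? From the structures one would expect the dimethylamide group to make C2 less nucleophilic, and that should raise the barrier somewhat. The forecaster reasoned that the groups on both alkyne ends and the lost alkyne conjugation would add to that climb, but was mistaken about the conjugation: this alkyne carries only saturated groups and is not conjugated. How much energy should the whole step release? The forecaster argued that trading a triple bond and the diazo unit for two new single bonds should release a good deal. The forecaster judged that the new ring and the amide group on it would give some of that back.

A barrier means something only once its terms are named. Unless something else is named, an energy here is an electronic energy at ωB97M-V/def2-TZVP on geometries from B3LYP-D3(BJ)/def2-SVP in the gas phase and a barrier is counted from the complex of the two partners. How high, then, is the saddle point? The calculation finds a barrier of 24.6 kcal/mol at ωB97M-V/def2-TZVP//B3LYP-D3(BJ)/def2-SVP in the gas phase, in electronic energy, above the complex of the two partners. The blind forecast of 21.0 kcal/mol for the barrier in electronic energy above the complex of the two partners at ωB97M-V/def2-TZVP//B3LYP-D3(BJ)/def2-SVP in the gas phase proved 3.6 kcal/mol too low.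

How much hangs on the choice of level? Keeping the structures of the saddle point and of the minima on both sides as B3LYP-D3(BJ)/def2-SVP gave them, the barrier in electronic energy above the complex of the two partners in the gas phase is 23.6 kcal/mol at B3LYP-D3(BJ)/def2-SVP, 22.0 kcal/mol at B3LYP-D3(BJ)/6-31G(d), 22.3 kcal/mol at PBE0-D3(BJ)/def2-TZVP, 25.3 kcal/mol at ωB97X-D/def2-SVP and 24.6 kcal/mol at ωB97M-V/def2-TZVP. Taking the shifts one by one, from B3LYP-D3(BJ)/def2-SVP to B3LYP-D3(BJ)/6-31G(d)//B3LYP-D3(BJ)/def2-SVP the barrier, counted from the complex of the two partners, falls by 1.6 kcal/mol; both barriers are in electronic energy in the gas phase. Next, from B3LYP-D3(BJ)/def2-SVP to PBE0-D3(BJ)/def2-TZVP//B3LYP-D3(BJ)/def2-SVP the barrier, counted from the complex of the two partners, falls by 1.3 kcal/mol; both barriers are in electronic energy in the gas phase. Then, from B3LYP-D3(BJ)/def2-SVP to ωB97X-D/def2-SVP//B3LYP-D3(BJ)/def2-SVP the barrier, counted from the complex of the two partners, rises by 1.7 kcal/mol; both barriers are in electronic energy in the gas phase.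

A sceptic still has to ask about the surroundings. For acetonitrile, at B3LYP-D3(BJ)/def2-SVP, in electronic energy, a conductor-like polarizable continuum model of acetonitrile in place of the gas phase moves the barrier, counted from the complex of the two partners, by 0.4 kcal/mol: the two values count as about the same, and at B3LYP-D3(BJ)/def2-SVP, in electronic energy, the SMD (solvation model based on density) continuum model of acetonitrile in place of the gas phase moves the barrier, counted from the complex of the two partners, by 0.5 kcal/mol: the two values count as about the same. For toluene, at B3LYP-D3(BJ)/def2-SVP, in electronic energy, a conductor-like polarizable continuum model of toluene in place of the gas phase moves the barrier, counted from the complex of the two partners, by 0.3 kcal/mol: the two values count as about the same, and at B3LYP-D3(BJ)/def2-SVP, in electronic energy, the SMD (solvation model based on density) continuum model of toluene in place of the gas phase moves the barrier, counted from the complex of the two partners, by 0.1 kcal/mol: the two values count as about the same.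

Where does the step lead once the ring is closed? The step has a -40.9 kcal/mol reaction energy at B3LYP-D3(BJ)/def2-SVP in the gas phase, in electronic energy, between the minima at the two ends of the path. It also has a -46.3 kcal/mol reaction energy at ωB97M-V/def2-TZVP//B3LYP-D3(BJ)/def2-SVP in the gas phase, in electronic energy, between the minima at the two ends of the path. The blind forecast of -31.0 kcal/mol for the reaction energy in electronic energy between the minima at the two ends of the path at ωB97M-V/def2-TZVP//B3LYP-D3(BJ)/def2-SVP in the gas phase proved 15.3 kcal/mol too high.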